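The ethyl member: `C=C/[CH:9]=[C:3](CC)\[CH:7]=[CH:1]/[CH3:4]>>C=C[CH2:9]/[C:3](CC)=[CH:7]\[CH:1]=[CH2:4]`. The 4-cyanophenyl member: `C=C/[CH:9]=[C:3](c1ccc(C#N)cc1)\[CH:7]=[CH:1]/[CH3:4]>>C=C[CH2:9]/[C:3](c1ccc(C#N)cc1)=[CH:7]\[CH:1]=[CH2:4]`. The pair shown is made of two reactions of a single class: from left to right as drawn, a [1,5]-sigmatropic hydrogen shift each time.

The two reactions differ in a single change: the group on C3 is ethyl in the ethyl member and 4-cyanophenyl in the 4-cyanophenyl member. On the left-hand side of each reaction stands an open chain of seven carbon atoms with three double bonds. One end of this chain is a vinyl unit joined to C9, and the other end is the methyl carbon C4, which carries H4. The right-hand side is an isomer with the same chain: C4 is a methylene end, and C9 is a methylene carbon between the vinyl unit and C3. The right-hand side has the bond H4-C9, and the bond H4-C4 is gone. C4-C1 rises to a double bond, and C7-C3 rises to a double bond. C1-C7 drops to a single bond, and C3-C9 drops to a single bond. On both sides of both reactions, the changed group is bonded to C3. C3 is itself an atom whose bonds change, and it is the neighbour of C9, the atom that holds H4 on the right-hand side. In the ethyl member, the methylene carbon of the group is the atom attached to C3. In the 4-cyanophenyl member, a ring carbon is attached to C3, and the cyano group stands at the ring position opposite that attachment.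

Right-hand side less left-hand side, taken between the reactant and the product, each at its lowest located minimum: that is either member's reaction energy; the four numbers rest on the structures optimised at B3LYP-D3(BJ)/def2-SVP; lower means more negative or less positive, and a lower member is named only where the two differ by more than 1.0 kcal/mol; the reaction energies compared are electronic ones, for the gas phase. At B3LYP-D3(BJ)/def2-SVP the ethyl member shows a reaction energy of 4.3 kcal/mol, the 4-cyanophenyl member one of 5.7 kcal/mol: a difference of 1.4 kcal/mol, and the ethyl member lies lower. Taken at ωB97M-V/def2-TZVP, the reaction energy is 3.3 kcal/mol in the ethyl member's case and 4.2 kcal/mol in the 4-cyanophenyl member's: a difference of 0.9 kcal/mol, too close to call. Subtracting the ethyl member's reaction energy from the 4-cyanophenyl member's gives the energy of a formal exchange: the 4-cyanophenyl member's reaction forwards, the ethyl member's backwards. The ethyl member's reaction energy shifts by -1.0 kcal/mol between B3LYP-D3(BJ)/def2-SVP and ωB97M-V/def2-TZVP; the 4-cyanophenyl member's shifts by -1.5 kcal/mol; with its sign, the difference is +1.4 kcal/mol before and +0.9 kcal/mol after the change, 0.5 kcal/mol apart. For this class the count runs over 146 pairs, which draw on 105 reactions: a reaction energy shifts by 1.9 kcal/mol in the median, a difference by 0.7 kcal/mol (sizes only); eight in ten differences change by 1.6 kcal/mol at most; for the 81 pairs that can be ranked at B3LYP-D3(BJ)/def2-SVP, the ranking at ωB97M-V/def2-TZVP is the same in 57, reversed in none and too close to call in 24; that count includes this pair. For a pair of the class that was not counted, carry the difference at B3LYP-D3(BJ)/def2-SVP over unchanged; eight times out of ten the difference at ωB97M-V/def2-TZVP lies within 1.6 kcal/mol of that; of the 81 ranked pairs the ranking survives in 57; for a single reaction energy the median shift is 1.9 kcal/mol, two times the difference's 0.7 kcal/mol or more; the counts compare one setting with the other and give no verdict on either level. Carried over unchanged, this pair's difference would be off by 0.5 kcal/mol, within the 1.6 kcal/mol allowed; the ranking that can be given at B3LYP-D3(BJ)/def2-SVP, with the ethyl member lower, is too close to call at ωB97M-V/def2-TZVP.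

How often such an estimate holds was counted on some computed cases of the class; for further cases it may hold less often.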